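Bonds to make and break, by their labels, come off this drawing: `C[C:6](O)([CH3:8])[C@@H:1](C)[O:5]O>>C[C@@:6](O)([O:5]O)[CH:1](C)[CH3:8]`. The steps classed with this one are steps that start from one molecule, taken from two public data sets and computed anew; they share one pattern of bonds with it: a carbon-carbon bond forms, a carbon-oxygen bond forms, a carbon-carbon bond breaks and a carbon-oxygen bond breaks. Membership goes by the changing bonds and by which of them share an atom, not by what else the molecule bears; the largest member has 10 non-hydrogen atoms. The reactant is an open-chain alcohol that also carries a hydroperoxy group. C6 is its tertiary carbon: it bears the hydroxyl group, an unlabelled methyl group, the methyl carbon C8 and its neighbour C1. C1 bears one hydrogen, a methyl group and the hydroperoxy group, attached through O5, whose partner oxygen holds the hydrogen of that group. C1 is the one stereocentre drawn in the reactant. C6-C8 breaks and C1-C8 forms, which carries the methyl carbon C8 from C6 over to C1. C1-O5 breaks and C6-O5 forms, which carries the hydroperoxy group from C1 over to C6. At the saddle point the reacting atoms C1, C6, C8 and O5 form a ring of four atoms. New in the product: C6 holds the hydroxyl and hydroperoxy groups on one carbon and is now the stereocentre, while C1 bears two methyl groups and a hydrogen, which makes it an isopropyl group on C6. B3LYP-D3(BJ)/def2-SVP, gas phase, for energies, geometries and harmonic frequencies alike; in this class one molecule passes through the saddle point, and both barriers count from the minimum at the reactant end of the path. Vibrations keep half a quantum each even at absolute zero: the zero-point energy; its change on the way to the saddle point goes into the barrier. -3.9 kcal/mol: that is the correction of this step, whose barrier is 80.6 kcal/mol in electronic energy and 76.7 kcal/mol with zero-point energy. 92 of this class's steps give a median correction of -4.3 kcal/mol; their middle four fifths span -5.2 kcal/mol to -3.1 kcal/mol; the step told here lies inside that range. With 4.3 kcal/mol taken off, the electronic barrier met the barrier with zero-point energy within 1.2 kcal/mol in at least four of five counted steps; the same serves for a further step of the class. The rule's answer for this step is 76.3 kcal/mol, the calculated barrier 76.7 kcal/mol; they part by 0.4 kcal/mol: inside the margin.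

How often such an estimate holds was counted on some computed cases of the class; for further cases it may hold less often.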